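`[CH2:5]=[N+:3]=[N-:6].CC(C)[C:9]#[CH:2]>>CC(C)[C:9]1=[CH:2][N:6]=[N:3][CH2:5]1`

`CC(=O)[CH:5]=[N+:3]=[N-:6].CC(C)[C:9]#[CH:2]>>CC(=O)[C@@H:5]1[N:3]=[N:6][CH:2]=[C:9]1C(C)C`

One class holds both reactions shown: taken from left to right as drawn, either one is a 1,3-dipolar cycloaddition of a diazo compound to an alkyne.

The single change between the two reactions is the group on C5: a hydrogen atom in the hydrogen member, an acetyl group in the acetyl member. On the left-hand side of the hydrogen member stand diazomethane, with C5 doubly bonded to N3 and N3 doubly bonded to the terminal N6, and an alkyne whose triple bond joins C9, which bears an isopropyl group, to the terminal carbon C2. The left-hand side of the acetyl member holds the same alkyne and the acetyl-substituted diazo compound, in which C5 bears one hydrogen and the acetyl group. On the right-hand side of each reaction stands one neutral molecule with a ring of five atoms: C5, N3, N6, C2 and C9. In both reactions the right-hand side has two bonds that the left-hand side has not: C5-C9 and N6-C2. The double bond C5-N3 drops to a single bond, the triple bond C9-C2 drops to a double bond, and the formal charges on N3 and N6 are gone. The acetyl group stands on C5 on both sides, bonded through its carbonyl carbon to an atom whose bonds change.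

One definition serves both members: right-hand side less left-hand side, taken between the separate, relaxed molecules of the two sides; the reaction energies compared are electronic ones, for the gas phase; reaction energies are ranked with their signs, the more negative being the lower, and not ranked at 1.0 kcal/mol or less apart; structures are not part of the comparison: reactants and products are those optimised at B3LYP-D3(BJ)/def2-SVP for both levels. For the reaction energy at B3LYP-D3(BJ)/def2-SVP the calculation returns -54.2 kcal/mol for the hydrogen member and -48.1 kcal/mol for the acetyl member, so that the hydrogen member lies 6.1 kcal/mol lower. Taken at ωB97M-V/def2-TZVP, the reaction energy is -56.0 kcal/mol in the hydrogen member's case and -49.6 kcal/mol in the acetyl member's: a difference of 6.4 kcal/mol, and the hydrogen member lies lower. Subtracting the hydrogen member's reaction energy from the acetyl member's gives the energy of a formal exchange: the acetyl member's reaction forwards, the hydrogen member's backwards. Putting ωB97M-V/def2-TZVP in place of B3LYP-D3(BJ)/def2-SVP shifts the hydrogen member's reaction energy by -1.8 kcal/mol and the acetyl member's by -1.5 kcal/mol; the difference was +6.1 kcal/mol and becomes +6.4 kcal/mol: a change of 0.3 kcal/mol. From 315 reactions of this class 329 pairs were formed and counted: by size, reaction energies shift by 2.5 kcal/mol in the median and differences change by 0.5 kcal/mol; eight in ten differences change by no more than 1.6 kcal/mol; a lower member is named at B3LYP-D3(BJ)/def2-SVP in 261 pairs; at ωB97M-V/def2-TZVP that member stays lower in 236, gives way in 6, and the call is too close in 19; this pair is part of that count. Looking ahead to the next pair of this class, carry the difference at B3LYP-D3(BJ)/def2-SVP over unchanged; eight times out of ten the difference at ωB97M-V/def2-TZVP lies within 1.6 kcal/mol of that; in 236 of the 261 ranked pairs the lower member stays the same; single reaction energies are shifted at least twice as much, 2.5 kcal/mol against 0.5 kcal/mol in the median; what is measured is the change of level, not the error of either level. Held against that rule, this pair's difference changes by 0.3 kcal/mol, within the rule's 1.6 kcal/mol; and the hydrogen member keeps the lower reaction energy from B3LYP-D3(BJ)/def2-SVP to ωB97M-V/def2-TZVP.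

How often such an estimate holds was counted on some computed cases of the class; for further cases it may hold less often.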